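`CN[CH:3]([OH:6])[CH2:8][CH:2]=[O:9]`

Exam question: with O9-H6 to form and O6-H6 and C8-C3 to break in `CN[CH:3]([OH:6])[CH2:8][CH:2]=[O:9]>>[OH:9][CH:2]=[CH2:8].CN[CH:3]=[O:6]`, what is this step, and what does the calculation give for its barrier? In this step a hydrogen-oxygen bond forms, a carbon-carbon bond breaks, a hydrogen-oxygen bond breaks, a carbon-carbon single bond becomes a double bond, a carbon-oxygen single bond becomes a double bond and a carbon-oxygen double bond becomes a single bond; the steps of its class, steps that start from one molecule, taken from two public data sets and computed anew, all share this pattern of bonds between the same elements. For the class it counts which bonds change and which of them share an atom, nothing else in the molecule; no member has more than 10 non-hydrogen atoms.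

The reactant is a single open chain with three carbons in a row, C3, C8 and C2, and every atom in it is drawn without a formal charge. C3 carries four groups: a nitrogen that also bears a methyl group and one hydrogen, the hydroxyl oxygen O6 with its hydrogen H6, one further hydrogen, and C8. C8 is a methylene carbon, bonded to C3 and C2. C2 is the carbon of an aldehyde group, with one hydrogen and a double bond to O9. The two oxygens stand on different carbons, and the skeleton leads from O6 to O9 over C3, C8 and C2. H6 is the one hydrogen among the reacting atoms. At the saddle point, H6, O6, C3, C8, C2 and O9 form a ring of six atoms.

One molecule gives two. In ethenol, C2-C8 rises to a double bond, C2-O9 drops to a single bond, O9 bears the former H6 and C8 is a methylene end. In the second product, a formamide with a methyl group on nitrogen, C3-O6 rises to a double bond, and C3 bears O6, the nitrogen and one hydrogen.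

The two barriers are taken from the minimum at the reactant end of the path; one level serves throughout, B3LYP-D3(BJ)/def2-SVP, for geometries and harmonic frequencies too; free energies are for an ideal gas at 1 atm, 298.15 K; in this class one molecule passes through the saddle point. A free energy of activation holds more than the electronic barrier: the changes in zero-point energy and thermal enthalpy, and the entropy change times minus the temperature. -2.9 kcal/mol: that is the correction of this step, whose barrier is 17.4 kcal/mol in electronic energy and 14.5 kcal/mol in free energy. Counted over 31 of the class's steps, the correction has a median of -3.6 kcal/mol; the middle four fifths reach from -4.3 kcal/mol to -1.4 kcal/mol; the step told here lies inside that range. For a further step of the class: its electronic barrier less 3.6 kcal/mol, margin 2.2 kcal/mol: enough in at least four of five counted steps. The rule's answer for this step is 13.8 kcal/mol, the calculated barrier 14.5 kcal/mol; they part by 0.7 kcal/mol: inside the margin.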